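How far along its path does the saddle point of this step lie, how does that go with the reaction energy, and does this step go with its class?

At the reactant end of the path, before any bond has started to change, there is one molecule, `C[C@@H]1COC1=O`, and the reaction as drawn, with its reacting atoms labelled, is `C[C@@H:6]1[CH2:3][O:2][C:4]1=O>>C[CH:6]=[C:4]=O.[CH2:3]=[O:2]`. As drawn, from left to right, this step is a [2+2] cycloreversion of a beta-lactone to a ketene and a carbonyl compound.

The reactant is a lactone whose ring has four atoms. Going round that ring from its oxygen, O2 is bonded to the methylene carbon C3 and to the carbonyl carbon C4. C4 is bonded to C6, and C6 is bonded to C3, which closes the ring. O2 and C4 are the two ring atoms of the ester group, and C4 also bears the carbonyl oxygen, which stands outside the ring and carries no label. C6 is the one stereocentre of the molecule, and it bears a methyl group and one hydrogen. C3 bears two hydrogens and no other group. O2 bears nothing beyond its two ring bonds.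

Two bonds break, C6-C3 and O2-C4, and they lie opposite each other in the ring. The other two ring bonds stay in place. C6-C4 rises to a double bond. C3-O2 rises to a double bond as well. The single molecule thereby comes apart into two. One product is the ketene `C[CH:6]=[C:4]=O`, which holds C6 and C4. In it, C6 still bears its methyl group and its hydrogen, and C4 still bears the carbonyl oxygen, now with a double bond to C6 on its other side. C6 is a stereocentre no longer. The other product is the carbonyl compound `[CH2:3]=[O:2]`, formaldehyde, which holds C3 and O2. In it, C3 still bears its two hydrogens. Of the four reacting atoms, then, C6 is the one with a carbon substituent, C4 the one with an oxygen outside the ring, and the methyl group stands on C6, at one end of the breaking bond C6-C3.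

At B3LYP-D3(BJ)/def2-SVP in the gas phase: electronic energies, counted from the minimum at the reactant end of the path; a bond's progress is the share made of its change in Wiberg bond order between the path's two ends. This step's barrier is 56.5 kcal/mol and its reaction energy +31.9 kcal/mol. At the saddle point C6-C3 measures 2.30 Å (bond order 0.33) and O2-C4 measures 1.83 Å (bond order 0.40). 65%: so far, on the mean, the two breaking bonds have come at the saddle point; over 143 steps of the class, computed alike, the median is 62%, and the middle eight tenths run from 55% to 68%: this step lies inside that span. These steps split at their median reaction energy, +25.4 kcal/mol: the less uphill half has its saddle points at a median of 57%, the other half at 65%: in this class the bonds have come less far at the saddle points of the less uphill steps; this step is of the more uphill half. Beside two other classes computed alike, from the most downhill on, each with its median reaction energy and the median of how far the bonds have come at its saddle points: 3,848 steps of the kind a Diels-Alder reaction: -34.9 kcal/mol, 35%; 90 steps of the kind a Wolff rearrangement: -23.2 kcal/mol, 40%; this step's own class, 143 steps: +25.4 kcal/mol, 62%. At the more reliable ωB97M-V/def2-TZVP the median reaction energy for the Wolff rearrangement would be about -33 kcal/mol in place of -23.2 kcal/mol.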